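`CO[C:4][O:3]C.CS(=O)(=O)[C:7](C)=[CH2:8]>>CO[C:4]1([O:3]C)[CH2:8][C@@:7]1(C)S(C)(=O)=O`

`C[O:3][C:4][O:1]C.CN(C)C(=O)[C:7](C)=[CH2:8]>>CN(C)C(=O)[C@@:7]1(C)[C:4]([O:3]C)([O:1]C)[CH2:8]1`

Taken from left to right as drawn, the one reaction is an addition of a singlet carbene to an alkene (cyclopropanation) and so is the other.

The methylsulfonyl member and the dimethylcarbamoyl member share the same carbene on the left-hand side, its divalent carbon C4 bearing two methoxy groups. Each carbene stands beside an alkene whose methylene end C8 is double-bonded to C7, and C7 carries a methyl group. The right-hand side of each reaction is one molecule, a cyclopropane with C4, C7 and C8 as its three ring atoms. Two bonds are new on that side, C4-C8 and C4-C7, and they close the ring. The C8-C7 double bond drops to a single bond, and no bond breaks as drawn. The one group that is changed stands on C7. In the methylsulfonyl member it is a methylsulfonyl group, attached through its sulfur atom; in the dimethylcarbamoyl member it is a dimethylcarbamoyl group, attached through its carbonyl carbon. On the left-hand side this group sits directly on the alkene carbon C7, an atom whose bonds change. On the right-hand side it sits on the same atom, now a ring carbon bonded to C4 and C8.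

Right-hand side less left-hand side, taken between the separate, relaxed molecules of the two sides: that is either member's reaction energy; the four reaction energies are computed at B3LYP-D3(BJ)/def2-SVP for the gas phase; two reaction energies within 1.0 kcal/mol of each other are too close to call; otherwise the more negative one is named as the lower; structures are not part of the comparison: reactants and products are those of B3LYP-D3(BJ)/def2-SVP, and so are the harmonic frequencies; free energy is meant at 298.15 K, with each molecule as an ideal gas at 1 atm; a product that is one molecule has less free motion than the two reactants had, and only the free energy counts that loss of entropy.

In electronic energy the methylsulfonyl member shows a reaction energy of -45.1 kcal/mol, the dimethylcarbamoyl member one of -42.6 kcal/mol: the methylsulfonyl member is lower in reaction energy by 2.5 kcal/mol.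

In free energy the reaction energy of the methylsulfonyl member is -28.1 kcal/mol and that of the dimethylcarbamoyl member -25.5 kcal/mol; the methylsulfonyl member's reaction energy is the lower of the two, by 2.6 kcal/mol.

The dimethylcarbamoyl member's reaction energy less the methylsulfonyl member's equals the energy of an exchange on paper, in which the dimethylcarbamoyl member's reaction runs forwards and the methylsulfonyl member's backwards.

Between electronic energy and free energy the shifts in reaction energy are +17.0 kcal/mol for the methylsulfonyl member, +17.1 kcal/mol for the dimethylcarbamoyl member; with its sign, the difference is +2.5 kcal/mol before and +2.6 kcal/mol after the change, 0.1 kcal/mol apart.

From 78 reactions of this class 106 pairs were formed and counted: the median sizes are 16.6 kcal/mol for the shift of a reaction energy and 0.3 kcal/mol for the change of a difference; in eight pairs out of ten the change stays at 0.6 kcal/mol or less; of 65 pairs with a lower member in electronic energy, that member is still the lower in free energy in 59, the other one in none, and the call is too close in 6; that count includes this pair.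

Looking ahead to the next pair of this class, carry the difference in electronic energy over unchanged; eight times out of ten the difference in free energy lies within 0.6 kcal/mol of that; the ranking is kept in 59 of 65 ranked pairs; the 0.3 kcal/mol of a difference compares with 16.6 kcal/mol for a reaction energy on its own: at least double; what is measured is the change of the kind of energy, not the error of the harmonic treatment.

Held against that rule, this pair's difference changes by 0.1 kcal/mol, within the rule's 0.6 kcal/mol; the methylsulfonyl member stays the lower member, in electronic energy and in free energy.

How often such an estimate holds was counted on some computed cases of the class; for further cases it may hold less often.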